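Look at the bonds that have to be made in `CS(=O)(=O)[N:2]=[N+:3]=[N-:8].C/[CH:1]=[CH:9]\CO>>CS(=O)(=O)[N:2]1[N:3]=[N:8][C@H:9](CO)[C@@H:1]1C`: N2-C1 and N8-C9 are the two new ones, and you can find both in the product on the right. As drawn, from left to right, this step is a 1,3-dipolar cycloaddition of an azide to an alkene.

Now take the left side atom by atom. In the azide, N2 is the nitrogen that carries the sulfur of the methylsulfonyl group, N3 is the middle nitrogen with the formal plus charge, and N8 is the terminal nitrogen with the formal minus charge. In the alkene, C1 carries the methyl group, C9 carries the hydroxymethyl group, and a double bond joins the two carbons.

So what has to happen to these atoms as drawn? N2 gets joined to C1, and N8 gets joined to C9. N2-N3 drops to a single bond, and C1-C9 drops to a single bond. The product as drawn holds a ring of five atoms. Walk round it with me: N2, N3, N8, C9, C1, and back to N2. You can also read off where the side groups stand: the methyl group stays on C1, the hydroxymethyl group stays on C9, and the methylsulfonyl group stays on N2.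

Now we walk along the path, from the reactant end to the product end. Energies are given in electronic energy at B3LYP-D3(BJ)/def2-SVP in the gas phase and a barrier is counted from the complex of the two partners, unless something else is named. Bond orders are Wiberg bond orders in the IAO basis and charges are IAO charges. Along the path the bonds change in one stage.

Put your finger on N2 and C1, then on N8 and C9. Once 1% of the stretch of the path in which the bonds change lies behind, the electronic energy at B3LYP-D3(BJ)/def2-SVP in the gas phase has come to 10.7 kcal/mol above the complex of the two partners; N2-C1 measures 2.58 Å (bond order 0.05), N8-C9 measures 2.60 Å (0.05).

Keep those four atoms in view as we go on. Where does the transition state lie? The transition state is reached at 39% of the stretch of the path in which the bonds change. Is that early or late? Early or late is judged here by the bond orders: on average the two forming bonds have come 32% of their way at the transition state (early under 40%, late over 60%), which makes it early; the place on the way, in per cent of the stretch, is a second measure.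

Back to our four atoms, at that same place on the path. Once 39% of the stretch of the path in which the bonds change lies behind, the electronic energy at B3LYP-D3(BJ)/def2-SVP in the gas phase has come to 18.4 kcal/mol above the complex of the two partners; N2-C1 measures 2.26 Å (bond order 0.26), N8-C9 measures 2.14 Å (0.35).

And how high is the barrier? The calculation gives a barrier of 18.4 kcal/mol at B3LYP-D3(BJ)/def2-SVP in the gas phase, in electronic energy, above the complex of the two partners, and next to it stands a barrier of 22.3 kcal/mol at ωB97M-V/def2-TZVP//B3LYP-D3(BJ)/def2-SVP in the gas phase, in electronic energy, above the complex of the two partners.

From the point at 39% of the stretch of the path in which the bonds change, the energy has 41.2 kcal/mol yet to fall to the minimum at the product end of the path. For the whole step, the calculation gives a reaction energy of -22.8 kcal/mol at B3LYP-D3(BJ)/def2-SVP in the gas phase, in electronic energy, between the minima at the two ends of the path.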